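The two reactions share one partner, the aldehyde `[O:5]=[CH:8]C1OCCO1`, whose carbonyl carbon C8 carries a five-membered ring with two oxygens and whose carbonyl oxygen is O5. The other partner is a cyclopentadiene: the chloro member starts from `Cl[C:6]1=[CH:2]C[CH:1]=[CH:7]1`, the methyl member from `C[C:6]1=[CH:2]C[CH:1]=[CH:7]1`. In each ring C2 and C6 are doubly bonded, as are C1 and C7, while a single bond joins C6 to C7 and an unlabelled methylene carbon links C1 to C2. The reaction as drawn for the chloro member is `Cl[C:6]1=[CH:2]C[CH:1]=[CH:7]1.C1COC([CH:8]=[O:5])O1>>Cl[C:6]1=[CH:7][C@H:1]2C[C@@H:2]1[O:5][C@@H:8]2C1OCCO1`. Two bonds form: C1-C8 and C2-O5. In the drawn product C7-C6 rises to a double bond, while C1-C7, C6-C2 and C8-O5 each drop to a single bond.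

The group that varies, chlorine or methyl, sits on C6. C6 takes no part in either new bond. It stands directly next to C2, the atom that bonds to O5, and two bonds from C1, by way of C7.

From the structures one would expect a cycloaddition in which the diene gives electrons to the aldehyde. The forecaster reasoned that the acetal carbon on C8 makes the carbonyl a reasonably good electrophile. The barrier should then depend on how electron-rich the diene is at its ends. The forecaster expected a methyl group on C6 to donate electrons and to ease the positive charge on the allylic fragment. A chlorine on C6 should draw electrons away from the diene, and it should make the diene a poorer nucleophile. The forecaster concluded that the methyl member would have the lower barrier, and it judged how wide the gap would be.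

For the comparison, energies are given in electronic energy at ωB97M-V/def2-TZVP//B3LYP-D3(BJ)/def2-SVP in the gas phase and a barrier is counted from the separated molecules, unless something else is named. As to the direction of the effect, the blind forecast that the methyl member would have the lower barrier holds: the barrier in electronic energy above the separated molecules at ωB97M-V/def2-TZVP//B3LYP-D3(BJ)/def2-SVP in the gas phase for the chloro member, 16.5 kcal/mol, is higher than that for the methyl member, 15.3 kcal/mol. In the calculation, the barrier in electronic energy above the separated molecules at ωB97M-V/def2-TZVP//B3LYP-D3(BJ)/def2-SVP in the gas phase of the chloro member lies 1.2 kcal/mol above that of the methyl member. On the size of that gap, the blind forecast of 1.5 kcal/mol for the gap by which the methyl member would lie below the other, both barriers taken in electronic energy above the separated molecules at ωB97M-V/def2-TZVP//B3LYP-D3(BJ)/def2-SVP in the gas phase, came out 0.3 kcal/mol too large, which counts as a hit.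

Each transition state is exo, with the reacting atoms in a ring of six atoms. For what follows, by bond order is meant the Wiberg bond order in the IAO basis, by charge the IAO charge, at B3LYP-D3(BJ)/def2-SVP. The bond beside the group is C2-O5, and the question is how it stands against C1-C8 in each member. Here at the transition state of the chloro member, C2-O5 is less advanced than C1-C8, and C1-C8 is further along than C2-O5 at the transition state of the methyl member. Set side by side, the two members are about the same in the share of its change in bond order that C1-C8 has made, the share of its change in bond order that C2-O5 has made, the charge on C1, the charge on C2, the charge on C8 and the charge on O5, all at the transition state. As for the place of the saddle point on the path, the transition state is central in both members.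

The step ends in the bicyclic products `ClC1=C[C@H]2C[C@@H]1O[C@@H]2C1OCCO1` and `CC1=C[C@H]2C[C@@H]1O[C@@H]2C1OCCO1`, and for these two, the reaction energy in electronic energy between the separate, relaxed molecules of the two sides at ωB97M-V/def2-TZVP//B3LYP-D3(BJ)/def2-SVP in the gas phase for the methyl member, -17.6 kcal/mol, and that for the chloro member, -16.8 kcal/mol, are about the same. The geometry optimisation supplies a second pair of barriers, where the barrier in electronic energy above the separated molecules at B3LYP-D3(BJ)/def2-SVP in the gas phase for the methyl member, 10.1 kcal/mol, is lower than that for the chloro member, 11.4 kcal/mol.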